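`O=[c:9]1[o:3][c:2](-c2cccc(-c3ncco3)c2)[n:1][s:5]1`

Notes to self on this ring. Start with what hangs on the reacting atoms. C2 carries the aryl ring with its oxazolyl group and is bonded to N1 and O3. C9 carries the exocyclic carbonyl oxygen and is bonded to O3 and S5. S5 in turn is bonded to N1. The drawn ring has five members.

The whole step as drawn: `O=[c:9]1[o:3][c:2](-c2cccc(-c3ncco3)c2)[n:1][s:5]1>>O=[C:9]=[O:3].c1cc(-c2ncco2)cc([C:2]#[N+:1][S-:5])c1`.

As drawn, from left to right, this step is a loss of carbon dioxide from a 1,3,4-oxathiazol-2-one to a nitrile sulfide.

Two bonds break, C2-O3 and S5-C9, and both lie in the ring.

What should happen, going by the structures? The forecaster reasoned that S5-C9 was the weaker of the two bonds. It argued that sulfur would carry negative charge readily. The forecaster expected S5-C9 to stretch first. It thought that conjugation of the ring oxygen lone pair into the carbon-nitrogen double bond would protect C2-O3. It reasoned that C2-O3 would lag and break later on the same path. The forecaster pictured both cleavages passing through one saddle point with no intermediate. The path should then run in one stage. It guessed a barrier height for the step too. The forecaster judged the reaction roughly thermoneutral to mildly exothermic. It concluded that the transition state would sit near the middle of the path.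

Now I follow the path from the reactant end toward the product end. What follows is electronic energy at B3LYP-D3(BJ)/def2-SVP in the gas phase wherever nothing else is named, with each barrier counted from the minimum at the reactant end of the path. Bond orders are Wiberg bond orders in the IAO basis.

Begin with C2-O3 and S5-C9: 1% into the stretch of the path in which the bonds change, the electronic energy at B3LYP-D3(BJ)/def2-SVP in the gas phase stands at 6.6 kcal/mol above the minimum at the reactant end of the path; C2-O3 is 1.45 Å long (bond order 0.96), S5-C9 is 1.85 Å long (0.98).

Where does the transition state lie? The transition state lies at 49% of the stretch of the path in which the bonds change.

At that saddle point, look again at C2-O3 and S5-C9: 49% into the stretch of the path in which the bonds change, the electronic energy at B3LYP-D3(BJ)/def2-SVP in the gas phase stands at 34.2 kcal/mol above the minimum at the reactant end of the path; C2-O3 is 2.05 Å long (bond order 0.27), S5-C9 is 2.20 Å long (0.52).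

In the calculation the climb comes out as a barrier in electronic energy above the minimum at the reactant end of the path at B3LYP-D3(BJ)/def2-SVP in the gas phase that comes to 34.2 kcal/mol. Beside it stands a barrier in electronic energy above the minimum at the reactant end of the path at ωB97M-V/def2-TZVP//B3LYP-D3(BJ)/def2-SVP in the gas phase that comes to 41.9 kcal/mol. The blind forecast of 32.0 kcal/mol for the barrier in electronic energy above the minimum at the reactant end of the path at B3LYP-D3(BJ)/def2-SVP in the gas phase lies 2.2 kcal/mol under the calculated value.

Do C2-O3 and S5-C9 change together or one after the other? At the transition state, C2-O3 is further along than S5-C9. C2-O3 reaches half of its change at 33% of the stretch of the path in which the bonds change, and S5-C9 reaches half of its change at 48% of that stretch. Concerning the sequence, the blind forecast that S5-C9 would change before C2-O3 along the path does not hold: along the path S5-C9 lags behind C2-O3.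

For the place of the saddle point, the forecast that the transition state would be central does not hold: judged by how far the bond changes have come, the transition state is late. The forecast that the path would run in one stage holds: the path has a single stage.

At 49% of the stretch of the path in which the bonds change the path is not yet at its end: the energy there lies 25.5 kcal/mol above the minimum at the product end of the path. The calculation gives an 8.7 kcal/mol reaction energy in electronic energy between the minima at the two ends of the path at B3LYP-D3(BJ)/def2-SVP in the gas phase. The forecast of a roughly thermoneutral to mildly exothermic reaction does not hold at this level: between these minima the step is uphill. With the geometries unchanged, a better level, ωB97M-V/def2-TZVP, gives this step a reaction energy of +17.7 kcal/mol.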